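Start with me at the reactant end of the path, where two separate molecules stand and no bond has begun to change. What do you have in front of you? The whole step, with labels on the reacting atoms, is `Br[C:2]#[N+:4][O-:5].FC(F)[C:6](C(F)(F)F)=[O:1]>>FC(F)[C@@:6]1(C(F)(F)F)[O:5][N:4]=[C:2](Br)[O:1]1`. One partner is the nitrile oxide `[O-:5][N+:4]#[C:2]Br`. Read it along its chain: a bromine atom on C2, C2 joined to N4 by a triple bond, and N4 joined to O5 by a single bond. N4 carries a formal plus charge and O5 a formal minus charge. The other partner is the ketone `[O:1]=[C:6](C(F)F)C(F)(F)F`, whose carbonyl group is C6 doubly bonded to O1. As drawn, from left to right, this step is a 1,3-dipolar cycloaddition of a nitrile oxide to a carbonyl group.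

Which atoms meet? Follow the labels across the arrow. O1 of the carbonyl group ends up bonded to C2, so C2-O1 is a new bond. O5 ends up bonded to C6, so O5-C6 is a new bond. Two bonds form, then, one at each end of the chain. And the bonds already there? O1-C6 drops to a single bond. C2-N4 is drawn triple on the left of the arrow and double on the right. All atoms of both partners stay on board, and nothing leaves.

What does this step bear at its reacting atoms? C2 holds its bromine atom from one end of the step to the other. N4, O1 and O5 bear no group of their own. C6 bears two fluorinated groups, a trifluoromethyl group and a difluoromethyl group. That puts five fluorine atoms on the two carbons next to C6, and the carbon of the difluoromethyl group also holds one hydrogen.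

Now look at the other end of the path, the product `FC(F)[C@@:6]1(C(F)(F)F)[O:5][N:4]=[C:2](Br)[O:1]1`. Its ring has five members: C6, O5, N4, C2 and O1, closing back to C6. It carries no formal charges. C6 now has four different neighbours, the two ring oxygens and the two fluorinated groups, and the product is drawn with its configuration at C6 specified. Between the two ends, at the saddle point, the reacting atoms C2, O1, C6, O5 and N4 form a ring of five atoms.

At B3LYP-D3(BJ)/def2-SVP in the gas phase: electronic energies, counted from the complex of the two partners; a bond's progress is the share made of its change in Wiberg bond order between the path's two ends. 11.5 kcal/mol is the barrier, -31.5 kcal/mol the reaction energy. The saddle point has C2-O1 at 2.02 Å (bond order 0.27) and O5-C6 at 2.04 Å (bond order 0.32). On the mean the two forming bonds have come 29% of their way at the saddle point; the 56 steps of its class computed alike show a median of 30%, eight of ten between 27% and 31%: this step lies inside that span. Cut in two at their median reaction energy, -28.4 kcal/mol, these steps part so: the more downhill half has its saddle points at a median of 29%, the other half at 31%: in this class the bonds have come less far at the saddle points of the more downhill steps; this step is of the more downhill half. Three classes, computed alike and ordered by their median reaction energies, each with that median and, behind it, the median of how far the bonds have come at its saddle points: 141 steps of the kind an addition of a singlet carbene to an alkyne (a cyclopropene forms): -64.2 kcal/mol, 26%; this step's own class, 56 steps: -28.4 kcal/mol, 30%; 89 steps of the kind a four-centre beta-elimination of a 2-substituted ethylsilane: -6.9 kcal/mol, 54%. A next step of this step's class has 3 points to allow for around the class's median: eight of ten or more of its steps keep within that; less far the more downhill that next step is. For steps of this kind the more reliable ωB97M-V/def2-TZVP puts the reaction energy about 10 kcal/mol lower than B3LYP-D3(BJ)/def2-SVP does, which would make it about -42 kcal/mol for this step. At ωB97M-V/def2-TZVP the median reaction energy for this step's class would be about -38 kcal/mol in place of -28.4 kcal/mol.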